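A: Start with the ring in `C[N:3]1[C:2](=[O:1])[C:10](=O)[C:8](Cl)=[C:6]1c1c(F)c(F)c(F)c(F)c1F`. A methyl group sits on N3, a chlorine on C8, and C2 and C10 are neighbouring carbonyl carbons. C6 bears the pentafluorophenyl group.

B: And the partner?

A: `C[N:3]1[C:2](=[O:1])[C:10](=[O:4])[C:8](Cl)=[C:6]1c1ccco1` has the 2-furyl group on C6, and everything else is as before.

B: What happens to these rings?

A: The step as drawn is `C[N:3]1[C:2](=[O:1])[C:10](=O)[C:8](Cl)=[C:6]1c1c(F)c(F)c(F)c(F)c1F>>C/[N:3]=[C:6](\c1c(F)c(F)c(F)c(F)c1F)[C:8](Cl)=[C:10]=O.[C-:2]#[O+:1]`. Two bonds break, N3-C2 and C2-C10, and C2 leaves with O1 as carbon monoxide. N3-C6 rises to a double bond, C8-C6 drops to a single bond, C10-C8 rises to a double bond, and C2-O1 rises to a triple bond.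

B: Where does the varied group stand relative to all that?

A: It sits on C6, which is joined to N3, and N3 is an atom that loses a bond.

B: What would one expect from the structures alone?

A: The forecaster reasoned that the transition state would be polar. It pictured electron density being pulled from the N3-C6 region toward the departing carbonyl. A group on C6 that feeds density into the forming double bond should lower the barrier. The 2-furyl group was expected to do that, and the pentafluorophenyl group was expected to pull density away and conjugate poorly. The forecaster expected the 2-furyl member to have the lower barrier, and it guessed the size of the gap too.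

A: For the energies, unless something else is named, an energy here is an electronic energy at ωB97M-V/def2-TZVP on geometries from B3LYP-D3(BJ)/def2-SVP in the gas phase and a barrier is counted from the reactant at its lowest located minimum. As to the ordering of the two members, the blind forecast that the 2-furyl member would have the lower barrier does not hold: the barrier in electronic energy above the reactant at its lowest located minimum at ωB97M-V/def2-TZVP//B3LYP-D3(BJ)/def2-SVP in the gas phase for the pentafluorophenyl member, 45.6 kcal/mol, is lower than that for the 2-furyl member, 49.2 kcal/mol. The blind forecast of 1.5 kcal/mol for the gap by which the 2-furyl member would lie below the other, both barriers taken in electronic energy above the reactant at its lowest located minimum at ωB97M-V/def2-TZVP//B3LYP-D3(BJ)/def2-SVP in the gas phase, came out 5.1 kcal/mol too large.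

B: Put from one member to the other?

A: In the calculation, the barrier in electronic energy above the reactant at its lowest located minimum at ωB97M-V/def2-TZVP//B3LYP-D3(BJ)/def2-SVP in the gas phase of the 2-furyl member lies 3.6 kcal/mol above that of the pentafluorophenyl member.

B: Now the two transition states. The group sits next to N3, and N3-C2 and C2-C10 are the breaking bonds. How far has each come, and what of the charges on N3 and C10?

A: For these quantities, bond orders are Wiberg bond orders in the IAO basis and charges are IAO charges, at B3LYP-D3(BJ)/def2-SVP. In the optimised structures, the two members are about the same in the share of its change in bond order that N3-C2 has made, the share of its change in bond order that C2-C10 has made, the charge on N3 and the charge on C10, all at the transition state.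

B: Where on the path do they stand?

A: Along the reaction path, the transition state is late in both members.

B: What charge does the departing carbon carry?

A: The calculation places 0.20 e on C2 at the transition state of the pentafluorophenyl member and 0.18 e on C2 at the transition state of the 2-furyl member.

B: Where does the step end?

A: It ends at `C/N=C(/C(Cl)=C=O)c1c(F)c(F)c(F)c(F)c1F` or `C/N=C(/C(Cl)=C=O)c1ccco1`, each beside `[C-]#[O+]`. Between the two ends of the step, the reaction energy in electronic energy between the separate, relaxed molecules of the two sides at ωB97M-V/def2-TZVP//B3LYP-D3(BJ)/def2-SVP in the gas phase for the 2-furyl member, 37.1 kcal/mol, is higher than that for the pentafluorophenyl member, 33.5 kcal/mol.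

B: And the barriers from the method that supplied the geometries?

A: Computed there, the barrier in electronic energy above the reactant at its lowest located minimum at B3LYP-D3(BJ)/def2-SVP in the gas phase for the 2-furyl member, 53.9 kcal/mol, is higher than that for the pentafluorophenyl member, 48.2 kcal/mol.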